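`C[C:5]1(C)C[CH:7]1[NH2:2].[N:9]#[N:1]`

Six atoms make up the ring of reacting atoms at the saddle point: C5, C7, N2, H2, N1 and N9. They come from two molecules. The amine `C[C:5]1(C)C[CH:7]1[NH2:2]` has a three-membered ring of C5, C7 and a methylene carbon; C7 bears the amino group with N2 and H2, and C5 bears two methyl groups. The partner is dinitrogen, `[N:9]#[N:1]`, with N9 and N1 joined by a triple bond. The product `[H]/[N:2]=[CH:7]\C[C:5](C)(C)/[N:9]=[N:1]\[H]` is an open chain. Reading the two sides of the reaction against each other gives the changes. N1-H2 forms, and C5-N9 forms. N2-H2 breaks, and C5-C7 breaks. C7-N2 rises to a double bond, and N9-N1 drops to a double bond. The methylene carbon stays in place and links the two ends of the chain. How high does this saddle point stand above the two molecules, and how far does that number differ from one level of theory to another? The level is B3LYP-D3(BJ)/def2-SVP in the gas phase and the energies are given in electronic energy, unless something else is named; a barrier is counted from the separated molecules. The saddle point and the minima on both sides were optimised at B3LYP-D3(BJ)/def2-SVP, and each further level here is a single point on these geometries. The calculation gives a 65.9 kcal/mol barrier in electronic energy above the separated molecules at B3LYP-D3(BJ)/def2-SVP in the gas phase. What remains once the dispersion term is left out? That single point yields a 71.6 kcal/mol barrier in electronic energy above the separated molecules at B3LYP/def2-SVP//B3LYP-D3(BJ)/def2-SVP in the gas phase. At B3LYP-D3(BJ)/def2-SVP, in electronic energy, the D3(BJ) dispersion term lowers the barrier, counted from the separated molecules, by 5.6 kcal/mol. The next level is M06-2X/def2-TZVP; what barrier does it return on the same geometries? Here the saddle point has an 83.0 kcal/mol barrier in electronic energy above the separated molecules at M06-2X/def2-TZVP//B3LYP-D3(BJ)/def2-SVP in the gas phase. How large is the shift against the geometry's own level? In electronic energy in the gas phase, the change from B3LYP-D3(BJ)/def2-SVP to M06-2X/def2-TZVP//B3LYP-D3(BJ)/def2-SVP raises the barrier, counted from the separated molecules, by 17.1 kcal/mol. The same two questions apply to the last level. This single point returns an 81.6 kcal/mol barrier in electronic energy above the separated molecules at ωB97M-V/def2-TZVP//B3LYP-D3(BJ)/def2-SVP in the gas phase. In electronic energy in the gas phase, the change from B3LYP-D3(BJ)/def2-SVP to ωB97M-V/def2-TZVP//B3LYP-D3(BJ)/def2-SVP raises the barrier, counted from the separated molecules, by 15.6 kcal/mol.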